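Ring first: at the saddle point of `CS[C:1](=[S:5])[O:6][CH2:4][CH2:8]c1ccco1>>CS[C:1]([SH:5])=[O:6].c1coc([CH:8]=[CH2:4])c1` the reacting atoms form a ring of six atoms, running S5, C1, O6, C4, C8, H8 and back to S5. The step drawn here, read from left to right, is a Chugaev elimination.

The reactant `CS[C:1](=[S:5])[O:6][CH2:4][CH2:8]c1ccco1` is a xanthate ester. C1 carries three groups: a methylthio group, S5 as a doubly bonded sulfur, and O6 as a singly bonded oxygen. O6 joins C1 to a two-carbon chain. C4 is the methylene on O6 and has two hydrogens of its own. C8 is the methylene next along the chain; it bears H8, one further hydrogen and the furan ring, attached at the ring carbon beside the ring oxygen. That furan ring has five atoms, and none of them is a reacting atom. The methyl group and its sulfur also stand outside the reacting atoms. Nothing in the drawn reactant bears a formal charge, and one molecule gives two.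

Now the bonds. H8-S5 forms and H8-C8 breaks, taking H8 from carbon to sulfur. C4-O6 breaks, parting the chain from the oxygen. C8-C4 rises to a double bond. O6-C1 rises to a double bond, and C1-S5 drops to a single bond. That makes one bond formed and two broken, plus three bonds that change order as drawn.

What comes out is `CS[C:1](=[O:6])[SH:5]`, where C1 now bears O6 as a carbonyl oxygen, S5 as a thiol sulfur and the methylthio group, and `[CH2:4]=[CH:8]c1ccco1`, a furan ring carrying a vinyl group, with C8 bearing one hydrogen and C4 two.

Both barriers count from the reactant at its lowest located minimum, at B3LYP-D3(BJ)/def2-SVP, with geometries and harmonic frequencies of that level, as an ideal gas at 298.15 K and 1 atm; in this class one molecule passes through the saddle point. The Gibbs free energy of activation is the electronic barrier plus the changes in zero-point energy and thermal enthalpy, plus the entropy term, which is minus the temperature times the change in entropy. The barrier goes from 39.8 kcal/mol in electronic energy to 34.5 kcal/mol in free energy: by -5.3 kcal/mol. One molecule keeps its translation and nearly all its rotation: the entropy term alone comes to -0.5 kcal/mol. Over 109 counted reactions of the class: a median of -4.8 kcal/mol, -5.9 kcal/mol to -3.2 kcal/mol for four in five; here it lies inside that range. A margin of 1.6 kcal/mol around the electronic barrier less 4.8 kcal/mol took in at least four in five of these reactions: keep it for a further reaction. 39.8 kcal/mol less 4.8 kcal/mol leaves 35.0 kcal/mol; computed: 34.5 kcal/mol; the gap, 0.5 kcal/mol, lies inside the margin.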